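Two bonds have to be made in `COC(=O)[N:5]=[N+:2]=[N-:6].FC(F)(F)C[C:8]#[CH:9]>>COC(=O)[n:5]1[n:2][n:6][cH:9][c:8]1CC(F)(F)F`: N5-C8 and N6-C9. None has to be broken outright. The azide `COC(=O)[N:5]=[N+:2]=[N-:6]` is a chain of three nitrogens, N5, N2 and N6, with N2 in the middle carrying the formal plus charge and N6 at the free end carrying the formal minus charge. N5 is the nitrogen that bears the ester group. The alkyne `[CH:9]#[C:8]CC(F)(F)F` has its triple bond between C8 and C9. C9 is the terminal carbon and holds a hydrogen; C8 carries a methylene group, and that methylene carries the trifluoromethyl group. So the chain end N5 has to meet C8, the substituted carbon, and the other chain end N6 has to meet C9, the carbon with the hydrogen. The product `COC(=O)[n:5]1[n:2][n:6][cH:9][c:8]1CC(F)(F)F` has a five-membered ring of three nitrogens and two carbons, with the ester group on one ring nitrogen and the side chain with the trifluoromethyl group on the neighbouring ring carbon. In that ring N2 stays between N5 and N6, and C8 stays bonded to C9.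

The step drawn here, read from left to right, is a 1,3-dipolar cycloaddition of an azide to an alkyne.

What I want from the calculation is where the top of the climb lies and how high it is. The level is B3LYP-D3(BJ)/def2-SVP in the gas phase, the energies are given in electronic energy and a barrier is counted from the complex of the two partners, unless something else is named. The bond orders are of Wiberg's kind, in the IAO basis.

Look at N5-C8 and N6-C9 on the climb in the calculation: at 24% of the stretch of the path in which the bonds change, the electronic energy at B3LYP-D3(BJ)/def2-SVP in the gas phase is 19.8 kcal/mol above the complex of the two partners, with N5-C8 at 2.27 Å (bond order 0.19), N6-C9 at 2.23 Å (0.24).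

Where does the transition state for closing N5-C8 and N6-C9 lie? The transition state comes at 31% of the stretch of the path in which the bonds change.

How far has the change at N5, C8, N6 and C9 come at the transition state? Judged by how far the bond changes have come at the transition state, 23% on average (under 40% early, over 60% late), the transition state is early; the per cent of the stretch says where it lies on the way, which is another measure.

How high is the transition state for closing N5-C8 and N6-C9? The calculation finds a barrier that comes to 20.4 kcal/mol above the complex of the two partners, in electronic energy at B3LYP-D3(BJ)/def2-SVP in the gas phase. Beside it stands a barrier that comes to 24.9 kcal/mol above the complex of the two partners, in electronic energy at ωB97M-V/def2-TZVP//B3LYP-D3(BJ)/def2-SVP in the gas phase. The path runs in one stage.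

Now N5-C8 and N6-C9 on the other side of the transition state: at 100% of the stretch of the path in which the bonds change, the electronic energy at B3LYP-D3(BJ)/def2-SVP in the gas phase is 48.6 kcal/mol below the complex of the two partners, with N5-C8 at 1.49 Å (bond order 1.10), N6-C9 at 1.39 Å (1.26).

From the point at 100% of that stretch the energy has 12.4 kcal/mol yet to fall to the minimum at the product end of the path. The calculation gives a reaction energy of -61.0 kcal/mol between the minima at the two ends of the path, in electronic energy at B3LYP-D3(BJ)/def2-SVP in the gas phase.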